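Bonds to sort out in `C[CH:1]1OC(N)(O)[C:9]1(O)[OH:8]>>C[CH2:1]OC(N)(O)[C:9](O)=[O:8]`: C1-H8 has to form, O8-H8 and C1-C9 have to break, and C9-O8 rises to a double bond. Its class: steps of two public data sets, computed anew, in which bonds between the same elements form, break and change their order in the same pattern.

Now the reactant, atom by atom. `C[CH:1]1OC(N)(O)[C:9]1(O)[OH:8]` is a saturated four-membered ring with one oxygen in it. Going round it: C1, the ring oxygen, an unlabelled carbon, C9, then back to C1. C1 carries a methyl group and one hydrogen besides its two ring bonds. The unlabelled carbon carries an amino group and a hydroxyl group. C9 carries two hydroxyl groups, and one of them holds the O8-H8 bond that is lost. Neither the amino group nor the other hydroxyl groups appear in the list of changing bonds, and neither does any bond to the ring oxygen.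

Note for later: O8 and C1 are both attached to C9 in the reactant, and H8 passes from the oxygen to the carbon. At the saddle point the reacting atoms C1, C9, O8 and H8 form a ring of four atoms.

The product, `C[CH2:1]OC(N)(O)[C:9](=[O:8])O`, is open-chain, with the drawn ring gone. C1 now bears two hydrogens, the methyl group and the oxygen, which makes an ethoxy group. C9 is now a carboxylic acid carbon, with O8 doubly bonded and the remaining hydroxyl group kept. Reactant and product are isomers, and neither carries a formal charge.

Barriers from the minimum at the reactant end of the path, in electronic energy, in the gas phase, on geometries optimised at B3LYP-D3(BJ)/def2-SVP. This step's barrier is 71.7 kcal/mol at B3LYP/def2-SVP and 72.3 kcal/mol at B3LYP-D3(BJ)/def2-SVP: it moves by +0.6 kcal/mol. In its class, 194 steps computed alike, the same change comes to 0.0 kcal/mol in the median and to between -0.4 kcal/mol and +0.4 kcal/mol in eight of ten: this step lies over the upper end of that span. The class's median move, 0.0 kcal/mol, is small: what counts on a next step of this class computed alike is the allowance: the barrier at B3LYP/def2-SVP with the median added came within 0.4 kcal/mol of the barrier at B3LYP-D3(BJ)/def2-SVP in eight of ten or more of these steps. For this step the sum did not come within the allowance: 71.7 kcal/mol, 0.6 kcal/mol from its barrier at B3LYP-D3(BJ)/def2-SVP; with nothing added the two barriers lie 0.6 kcal/mol apart; this step is one of the 194 steps counted.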